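`Fc1cc(F)cc([C:5]2=[CH:3][CH:8]=[CH:2][C@@H:4]2[SiH3:1])c1>>Fc1cc(F)cc([C@@:5]2([SiH3:1])[CH:3]=[CH:8][CH:2]=[CH:4]2)c1`

`F[C:5]1=[CH:3][CH:8]=[CH:2][C@H:4]1[SiH3:1]>>F[C@:5]1([SiH3:1])[CH:3]=[CH:8][CH:2]=[CH:4]1`

The two reactions drawn here belong to one class: read from left to right, each is a [1,5]-sigmatropic shift of a silyl group around a cyclopentadiene ring.

Both the 3,5-difluorophenyl member and the fluoro member start from a ring of five carbon atoms that holds two double bonds and one saturated carbon, and this saturated carbon carries a silyl group and a hydrogen. The labels run alike through both drawings. C4 is the saturated carbon, bonded to C5 and C2 in the ring, and Si1 is the silicon of the silyl group. C5-C3 and C8-C2 are the double bonds of the reactants, linked by the single bond C3-C8. In both reactions the Si1-C5 bond forms and the Si1-C4 bond breaks. C5-C3 and C8-C2 drop to single bonds, while C3-C8 and C4-C2 rise to double bonds. The one group that is changed stands on C5, an atom that gains a bond. In the 3,5-difluorophenyl member a carbon of the 3,5-difluorophenyl ring is bonded to C5, and the two fluorine atoms of that ring stand further off. In the fluoro member a fluorine atom is itself bonded to C5. Each product is a cyclopentadiene whose saturated carbon is C5, bearing the silyl group and the changed group, and C4 keeps its hydrogen as a member of a double bond.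

All barriers here are electronic energies from one level, B3LYP-D3(BJ)/def2-SVP; no structure is optimised anew in the solvent model: the geometries are the gas-phase ones; two barriers that lie 1.0 kcal/mol or less apart count as too close to call; the zero of both barriers is the reactant at its lowest located minimum. The 3,5-difluorophenyl member's barrier stands at 17.2 kcal/mol and the fluoro member's at 19.8 kcal/mol in the gas phase: the two lie 2.6 kcal/mol apart, and the 3,5-difluorophenyl member has the lower barrier. In a conductor-like polarizable continuum model of acetonitrile, the 3,5-difluorophenyl member has a barrier of 17.3 kcal/mol and the fluoro member one of 19.8 kcal/mol: the 3,5-difluorophenyl member has the lower one, by 2.5 kcal/mol. From the gas phase to the conductor-like model of acetonitrile the 3,5-difluorophenyl member's barrier moves by +0.1 kcal/mol and the fluoro member's by 0.0 kcal/mol; the fluoro member's barrier less the 3,5-difluorophenyl member's makes a gap of +2.6 kcal/mol before the change and of +2.5 kcal/mol after, a move of 0.1 kcal/mol. With 132 pairs of 107 reactions of this class counted, a gap moves by 0.2 kcal/mol in the median where a barrier moves by 0.1 kcal/mol (sizes alone), and by 0.5 kcal/mol or less in eight pairs of ten; counted over the 98 pairs whose gap is called in the gas phase: the same order in the conductor-like model of acetonitrile in 95, the other order in none, too close to call in 3; the count holds this pair too. For a further pair of this class, what the gap is in the gas phase serves as the estimate in the conductor-like model of acetonitrile, and 0.5 kcal/mol is what eight of ten keep within; against a gap's 0.2 kcal/mol, a barrier's own median move is 0.1 kcal/mol: no more; how true the continuum model is lies outside these numbers. This pair's own move of the gap, 0.1 kcal/mol, lies within the 0.5 kcal/mol of eight in ten; and the order stands: the lower barrier is the 3,5-difluorophenyl member's in the gas phase and in the conductor-like model of acetonitrile.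

How often such an estimate holds was counted on some computed cases of the class; for further cases it may hold less often.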